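The forecaster thought of a geminal loss of dihydrogen on seeing `O=C1C[NH:4][CH2:5]1` go to `[O-]C1=[C+:5][NH:4]C1` and `[H][H]`. Both hydrogens sit on one carbon, C5, next to the ring nitrogen N4. In the drawn step C5-H5a breaks, C5-H5b breaks, and H5a-H5b forms. The four-membered ring stays closed, and the reacting atoms C5, H5a and H5b make up a ring of three atoms at the transition state.

The forecaster reasoned that two carbon-hydrogen bonds would be given up against one new bond between the hydrogens. It reasoned that the lone pair on the neighbouring nitrogen could lean into the emptied carbon and give some help. The barrier was therefore expected to be very high. The forecaster reasoned that the product should lie high above the reactant, so the transition state should be late. It expected the two hydrogens to leave unevenly. H5b was expected to be stretched away from the carbon, while H5a should be only a little elongated.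

Now to the geometry that the calculation gives. The starting molecule has C5-H5a at 1.10 Å at the reactant end of the path and C5-H5b at 1.11 Å. At the saddle point the calculation finds 0.99 Å for H5a-H5b and 1.25 Å for C5-H5a and 1.87 Å for C5-H5b at the transition state. For the two bonds to carbon, C5-H5a at the transition state, 1.25 Å, is shorter than C5-H5b, 1.87 Å. The free dihydrogen at the far side has H5a-H5b at 0.76 Å at the product end of the path.

How far has each bond changed? For what comes next, the charges are IAO charges and the bond orders are of Wiberg's kind, in the IAO basis, at B3LYP-D3(BJ)/def2-SVP. The calculation gives C5-H5a with a bond order of 0.59 at the transition state, C5-H5b with a bond order of 0.42 and H5a-H5b with a bond order of 0.36. The bond to nitrogen takes part as well, and the calculation gives N4-C5 with a bond order of 1.36. Counted as progress, C5-H5b has covered 56% of the way to its product bond order, and C5-H5a has covered 38% of the way to its product bond order. For the new bond, H5a-H5b has covered 37% of the way to its product bond order. Over the whole set, on average the three forming and breaking bonds stand at 44% of their change in bond order. The calculation also gives a synchronicity of 0.86 at the transition state, and the path has a single stage.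

The charges tell where the electrons sit on the hydrogen that moves out. The calculation puts a charge of 0.13 e on H5b at the reactant end of the path and then a charge of -0.08 e on H5b at the transition state. Its partner carries a charge of 0.15 e on H5a at the reactant end of the path and a charge of 0.15 e on H5a at the transition state.

What does all this cost? For the energies, the level is ωB97M-V/def2-TZVP//B3LYP-D3(BJ)/def2-SVP in the gas phase and the energies are given in electronic energy, unless something else is named; a barrier is counted from the minimum at the reactant end of the path. The calculation gives a barrier of 89.1 kcal/mol in electronic energy above the minimum at the reactant end of the path at ωB97M-V/def2-TZVP//B3LYP-D3(BJ)/def2-SVP in the gas phase. For the step as a whole it gives a reaction energy of 67.3 kcal/mol in electronic energy between the minima at the two ends of the path at ωB97M-V/def2-TZVP//B3LYP-D3(BJ)/def2-SVP in the gas phase. A look across the methods is worth a line: on this one geometry the barrier in electronic energy above the minimum at the reactant end of the path in the gas phase comes to 82.6 kcal/mol at B3LYP-D3(BJ)/def2-SVP, 91.2 kcal/mol at M06-2X/def2-TZVP and 89.1 kcal/mol at ωB97M-V/def2-TZVP.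

That leaves the guesses, one at a time. On the height of the climb, the blind forecast of 84.0 kcal/mol for the barrier in electronic energy above the minimum at the reactant end of the path at ωB97M-V/def2-TZVP//B3LYP-D3(BJ)/def2-SVP in the gas phase came out 5.1 kcal/mol too low. On where the saddle point stands along the path, the blind forecast that the transition state would be late does not hold: this is a central transition state. On the hydrogen that stays close to carbon, the blind forecast of 1.25 Å for C5-H5a at the transition state came out exactly right, which counts as a hit. On the hydrogen that moves out, the forecast of 1.55 Å for C5-H5b came out 0.32 Å too short.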